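What sits at the reacting atoms? The reaction as drawn is `COC(=O)C[C:2](=[O:6])[SiH:4](C)C>>COC(=O)C[C:2][O:6][SiH:4](C)C`.

As drawn, from left to right, this step is a 1,2-shift of silicon from carbon to oxygen in an acylsilane.

What is the molecule on the left? C2 is a carbonyl carbon, double-bonded to O6 and singly bonded to Si4 and to a methylene carbon. The chain runs on from that methylene carbon to a methyl ester group, whose carbonyl carbon bears a doubly bonded oxygen and a methoxy oxygen. Beside its bond to C2, Si4 carries two methyl groups and one hydrogen. O6 has C2 as its one partner.

What is the molecule on the right? It is a carbene as drawn: C2 has two single bonds, one to the methylene carbon and one to O6, and carries no hydrogen. O6 stands between C2 and Si4. The four partners of Si4 are O6, two methyl groups and one hydrogen. Neither molecule as drawn has a ring or a formal charge.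

Which bonds differ between the two sides? Si4-O6 is the new bond on the product side. Si4-C2 is gone, and Si4 passes from C2 to O6. C2-O6 drops to a single bond.

By reaction energy is meant the difference between the reactant and the product, each at its lowest located minimum; both levels are run on one set of geometries, from B3LYP-D3(BJ)/def2-SVP; electronic energies in the gas phase are used throughout.

From B3LYP-D3(BJ)/def2-SVP to B3LYP-D3(BJ)/def2-TZVP this step's reaction energy goes from 32.3 kcal/mol to 28.1 kcal/mol: the reaction energy shifts by -4.2 kcal/mol.

Within the class, over 105 counted steps, the median shift is -3.7 kcal/mol, with eight of ten between -4.2 kcal/mol and -3.3 kcal/mol; this step is among those counted and lies at the lower end of that span.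

On a further step of the class, its reaction energy at B3LYP-D3(BJ)/def2-SVP less 3.7 kcal/mol stands for the one at B3LYP-D3(BJ)/def2-TZVP; 0.5 kcal/mol is the margin, as far as that span reaches from the median; the margin tells how well the one level can stand in for the other in this class, not how accurate either is.

On this step: 32.3 kcal/mol less 3.7 kcal/mol gives 28.6 kcal/mol; the calculation at B3LYP-D3(BJ)/def2-TZVP has 28.1 kcal/mol, 0.5 kcal/mol away, inside the margin.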